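`C[N+:8]([B-:6](F)(F)[CH2:2][C:9](c1cccc(C#N)c1)=[CH2:3])=[CH2:5]>>C[N:8]([B:6](F)F)[CH2:5][CH2:3][C:9](c1cccc(C#N)c1)=[CH2:2]`

`C[N+:8]([B-:6](F)(F)[CH2:2][C:9](C(F)(F)F)=[CH2:3])=[CH2:5]>>C[N:8]([B:6](F)F)[CH2:5][CH2:3][C:9](C(F)(F)F)=[CH2:2]`

The two reactions drawn here belong to one class: read from left to right, each is a transfer of the allyl group from boron to the imine carbon within the adduct of an allylborane with an imine, over a ring of six, giving an aminoborane.

What stays the same in both reactions is the frame around the reacting atoms. In the 3-cyanophenyl member and the trifluoromethyl member alike, the starting molecule has a nitrogen, N8, that carries one methyl group, is double-bonded to a methylene carbon, C5, and is bonded to boron, B6. N8 has the formal plus charge and B6 the formal minus. B6 also holds two fluorines and an allyl chain, which runs from the methylene carbon C2 through C9 to the terminal methylene carbon C3, with the double bond drawn between C9 and C3. As drawn, the new carbon-carbon bond C3-C5 forms and C2-B6 breaks. In the same step C9-C2 rises to a double bond, while C3-C9 and N8-C5 each drop to a single bond. The one group that changes sits on C9: a benzene ring with a cyano group meta to C9 in the 3-cyanophenyl member, a trifluoromethyl group in the trifluoromethyl member. C9 is part of neither C3-C5 nor C2-B6; it stands next to C3 and C2, the atoms where those two bonds change. Each product is an open chain with no formal charges. N8 keeps its methyl group and is bonded to B6, which keeps its two fluorines, and to C5. C5 is joined to C3, and C3 to C9, which carries the terminal methylene C2 and the changed group.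

The kind of energy and the medium stay the same throughout: electronic energy, in the gas phase; which barrier is the lower is said only for gaps over 1.0 kcal/mol; the zero of both barriers is the reactant at its lowest located minimum; the geometries come from B3LYP-D3(BJ)/def2-SVP for both levels.

At M06-2X/def2-TZVP the barrier is 17.2 kcal/mol for the 3-cyanophenyl member and 19.9 kcal/mol for the trifluoromethyl member; between the two lies a gap of 2.7 kcal/mol, the 3-cyanophenyl member being the lower.

The barriers at ωB97M-V/def2-TZVP are 18.0 kcal/mol for the 3-cyanophenyl member and 21.1 kcal/mol for the trifluoromethyl member: the two lie 3.1 kcal/mol apart, and the 3-cyanophenyl member has the lower barrier.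

The 3-cyanophenyl member's barrier moves by +0.8 kcal/mol from M06-2X/def2-TZVP to ωB97M-V/def2-TZVP, the trifluoromethyl member's by +1.2 kcal/mol; taken as the trifluoromethyl member's barrier less the 3-cyanophenyl member's, the gap is +2.7 kcal/mol at M06-2X/def2-TZVP and +3.1 kcal/mol at ωB97M-V/def2-TZVP, a move of 0.4 kcal/mol.

With 101 pairs of 97 reactions of this class counted, barriers move by 0.9 kcal/mol in the median, gaps by 0.2 kcal/mol, each taken without its sign; in eight of ten pairs the gap moves by 0.4 kcal/mol at most; where the gap is called at M06-2X/def2-TZVP, in 78 pairs, the order holds at ωB97M-V/def2-TZVP in 76, turns in none and is too close to call in 2; this pair is one of those counted.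

With a further pair of the class in view, the gap at ωB97M-V/def2-TZVP is estimated as the gap at M06-2X/def2-TZVP, plus or minus 0.4 kcal/mol in eight cases of ten; against a gap's 0.2 kcal/mol, a barrier's own median move is 0.9 kcal/mol: twice as much or more; these numbers leave aside how near either level comes to the truth.

The gap of this pair moves by 0.4 kcal/mol, which lies within the 0.4 kcal/mol that covers eight cases of ten; the pair's order holds: the 3-cyanophenyl member has the lower barrier at M06-2X/def2-TZVP and at ωB97M-V/def2-TZVP.

How often such an estimate holds was counted on some computed cases of the class; for further cases it may hold less often.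

Each member's transition state is a boat; the chair paths are not compared here.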